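The forecaster in this case could see the structures, the bonds that change, the level, the medium and what was asked, and it could see no number of the calculation. The reaction that lay before it is `O=S(=O)(c1ccccc1)[N:9]=[N+:6]=[N-:5].C=[C:2]=[CH2:3]>>C=[C:2]1[N:5]=[N:6][N:9](S(=O)(=O)c2ccccc2)[CH2:3]1`. The step drawn here, read from left to right, is a 1,3-dipolar cycloaddition of an azide to an alkene. Partner A is `[N-:5]=[N+:6]=[N:9]S(=O)(=O)c1ccccc1`, which bears N5, N6 and N9, and partner B is `C=[C:2]=[CH2:3]`, which bears C2 and C3.

The drawing settles the connectivity. N9 bears the sulfonyl group, N5 is the free end of the azide chain, and N6 stands between them. C2 is the central carbon of the allene and C3 is one of its terminal carbons. Two bonds form, N9-C3 and N5-C2, and they close a ring of five atoms: C2, N5, N6, N9 and C3. The C3-C2 bond drops to a single bond, and so does the N9-N6 bond. The other terminal carbon of the allene stays doubly bound to C2, outside the ring. The drawing says nothing on energies or on the geometry of the saddle point, and for these the discussion must begin with reasoning.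

The forecaster reasoned that the sulfonyl group made the azide an electron-poor dipole. The forecaster judged that the filled pi orbital of the allene and the empty orbital of the azide would carry the interaction. The largest coefficient of that empty orbital was mistakenly expected on N9 (in an azide the free end, here N5, has the larger one), and the largest lobe of the filled allene orbital was expected on C3. The forecaster concluded that N9-C3 should be the more advanced of the two forming bonds at the transition state and that N5-C2 should be clearly longer.

On the height of the barrier, the forecaster argued that the allene had no activating donor to help the climb. It reasoned that the electron-poor azide would bring the barrier beneath that of an unactivated alkyl azide with a simple alkene. The forecaster assumed that part of the entropy of association was already paid in a barrier counted from the complex of the two partners. As for the look of the transition state, the forecaster pictured both forming bonds as still distant from their final lengths. It pictured the azide as only partly bent and the allene as only partly pyramidalized. The forecaster concluded that the transition state would lie near the middle of the path.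

The calculation describes a saddle point with a single imaginary frequency of 434i cm-1, and the path has a single stage. The next matter is where the two new bonds stand in that structure. The optimised geometry has N9-C3 at 2.24 Å at the transition state. The forecast of 2.05 Å for N9-C3 came out 0.19 Å too short. The other contact comes to N5-C2 at 2.13 Å. The forecast of 2.35 Å for N5-C2 came out 0.22 Å too long. For scale, the ring in its finished form has N9-C3 at 1.47 Å at the product end of the path and N5-C2 at 1.42 Å.

Lengths alone leave open how far the bonding has come, and for that question the bond orders are of Wiberg's kind, in the IAO basis and the charges are IAO charges, at B3LYP-D3(BJ)/def2-SVP. The saddle point carries an N9-C3 bond order of 0.29 at the transition state and an N5-C2 bond order of 0.33. The bonds of the two partners stand at an N9-N6 bond order of 1.37, an N5-N6 bond order of 2.16 and a C3-C2 bond order of 1.60. The two forming bonds have made 30% of their change in bond order on average, and at the transition state, N5-C2 and N9-C3 are about equally far along. The computed structure also has a synchronicity of 0.99 at the transition state. On its position along the path, the blind forecast that the transition state would be central does not hold: this is an early transition state.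

Energies enter here, and the setting, unless another is named: free energy (low modes after Grimme, 1 M), ωB97M-V/def2-TZVP//B3LYP-D3(BJ)/def2-SVP, the gas phase, with a barrier measured from the complex of the two partners. Deforming each partner to its saddle-point shape has a price: the electronic distortion energy of partner A at B3LYP-D3(BJ)/def2-SVP in the gas phase, 23.3 kcal/mol, is larger than that of partner B, 8.6 kcal/mol. Against that price stands an electronic interaction energy of -15.8 kcal/mol between the two distorted partners at the transition state at B3LYP-D3(BJ)/def2-SVP in the gas phase. Among the frontier orbitals, the gap from the HOMO of partner B to the LUMO of partner A at B3LYP-D3(BJ)/def2-SVP, 5.1 eV, is smaller than the gap from the HOMO of partner A to the LUMO of partner B at B3LYP-D3(BJ)/def2-SVP, 8.0 eV. Between the two molecules, partner B has given up 0.08 e of charge at the transition state, and partner A has taken up 0.08 e of charge at the transition state. Over the whole step, the calculation gives a -30.8 kcal/mol reaction energy in free energy (low modes after Grimme, 1 M) between the minima at the two ends of the path at ωB97M-V/def2-TZVP//B3LYP-D3(BJ)/def2-SVP in the gas phase.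

That leaves the climb itself. A computed figure for the separated molecules is a barrier that comes to 16.2 kcal/mol in electronic energy above the separated molecules at B3LYP-D3(BJ)/def2-SVP in the gas phase. The climb that concerns this discussion is a barrier that comes to 28.1 kcal/mol in free energy (low modes after Grimme, 1 M) above the complex of the two partners at ωB97M-V/def2-TZVP//B3LYP-D3(BJ)/def2-SVP in the gas phase. The blind forecast of 24.0 kcal/mol for the barrier in free energy (low modes after Grimme, 1 M) above the complex of the two partners at ωB97M-V/def2-TZVP//B3LYP-D3(BJ)/def2-SVP in the gas phase came out 4.1 kcal/mol too low.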